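Bonds to make and break, read off `C[C:8](=[CH:5]/[CH3:7])/[CH:1]=[CH:4]/F>>C/[C:8]([CH:5]=[CH2:7])=[CH:1]/[CH2:4]F`: H7-C4 forms and H7-C7 breaks. H7 starts on the methyl carbon C7 and ends on C4, the carbon that bears fluorine. Along the chain between them, C7-C5 rises to a double bond, C5-C8 drops to a single bond, C8-C1 rises to a double bond and C1-C4 drops to a single bond. C8 keeps its methyl group throughout.

The step drawn here, read from left to right, is a [1,5]-sigmatropic hydrogen shift.

What I want pinned down is one saddle point and the several numbers that all get called its barrier. Where does each kind of energy place it? From which minimum does the count start?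

Energies are given in electronic energy at ωB97M-V/def2-TZVP//B3LYP-D3(BJ)/def2-SVP in the gas phase and a barrier is counted from the reactant at its lowest located minimum, unless something else is named.

Start with the bare electronic energy: the calculation gives a barrier of 39.0 kcal/mol at ωB97M-V/def2-TZVP//B3LYP-D3(BJ)/def2-SVP in the gas phase, in electronic energy, above the reactant at its lowest located minimum. Next on the ladder is zero-point energy, and there the climb comes out as a barrier of 36.2 kcal/mol at ωB97M-V/def2-TZVP//B3LYP-D3(BJ)/def2-SVP in the gas phase, in electronic energy with zero-point energy, above the reactant at its lowest located minimum. At B3LYP-D3(BJ)/def2-SVP in the gas phase, electronic energy with zero-point energy in place of electronic energy lowers the barrier, counted from the reactant at its lowest located minimum, by 2.8 kcal/mol. Enthalpy comes next, with a barrier of 35.5 kcal/mol at ωB97M-V/def2-TZVP//B3LYP-D3(BJ)/def2-SVP in the gas phase, in enthalpy, above the reactant at its lowest located minimum. At B3LYP-D3(BJ)/def2-SVP in the gas phase, enthalpy in place of electronic energy lowers the barrier, counted from the reactant at its lowest located minimum, by 3.5 kcal/mol.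

The free energy of activation is the Gibbs energy difference between the transition state and the reactant, the quantity that transition-state theory puts in the exponent of the rate constant. The harmonic treatment gives a barrier of 37.1 kcal/mol at ωB97M-V/def2-TZVP//B3LYP-D3(BJ)/def2-SVP in the gas phase, in free energy (harmonic, 1 atm), above the reactant at its lowest located minimum. At B3LYP-D3(BJ)/def2-SVP in the gas phase, free energy (harmonic, 1 atm) in place of electronic energy lowers the barrier, counted from the reactant at its lowest located minimum, by 1.9 kcal/mol. Treating the low modes after Grimme, I note a barrier of 37.0 kcal/mol at ωB97M-V/def2-TZVP//B3LYP-D3(BJ)/def2-SVP in the gas phase, in free energy (low modes after Grimme, 1 atm), above the reactant at its lowest located minimum. At B3LYP-D3(BJ)/def2-SVP in the gas phase, free energy (low modes after Grimme, 1 atm) in place of electronic energy lowers the barrier, counted from the reactant at its lowest located minimum, by 2.0 kcal/mol. Moving the standard state in the harmonic case, I note a barrier of 37.1 kcal/mol at ωB97M-V/def2-TZVP//B3LYP-D3(BJ)/def2-SVP in the gas phase, in free energy (harmonic, 1 M), above the reactant at its lowest located minimum. With the low modes after Grimme on that same state, the number to keep is a barrier of 37.0 kcal/mol at ωB97M-V/def2-TZVP//B3LYP-D3(BJ)/def2-SVP in the gas phase, in free energy (low modes after Grimme, 1 M), above the reactant at its lowest located minimum.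

Now the starting point. One molecule reacts here, so no separated partners come into it. What does the climb look like from where the path itself starts? The saddle point stands at a barrier of 37.0 kcal/mol at ωB97M-V/def2-TZVP//B3LYP-D3(BJ)/def2-SVP in the gas phase, in electronic energy, above the minimum at the reactant end of the path.

Last, where the step leads. The step has a reaction energy of 2.3 kcal/mol at ωB97M-V/def2-TZVP//B3LYP-D3(BJ)/def2-SVP in the gas phase, in electronic energy, between the minima at the two ends of the path. It also has a reaction energy of 3.9 kcal/mol at B3LYP-D3(BJ)/def2-SVP in the gas phase, in electronic energy, between the minima at the two ends of the path.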